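Question: for the step `C[C:8](C)([C-:6]=[NH2+:1])/[C:3](N)=C\N>>C[C:8](C)=[C:6](/[C:3](N)=C\N)[NH2:1]`, name the bonds that change, describe the transition state, and give the barrier and the energy balance.

Two bonds carry the step as drawn. C6-C3 forms, and C3-C8 breaks. C8 is bonded to C6 in the reactant as well as in the product, so the carbon C3 changes its place from C8 to the neighbouring C6, and the three atoms C3, C6 and C8 make up a three-membered ring at the saddle point. The drawn bonds around them change too: C6-N1 drops to a single bond, and C6-C8 rises to a double bond.

Now the groups. In the reactant `C[C:8](C)([C-:6]=[NH2+:1])/[C:3](N)=C\N`, C8 bears two methyl groups, C6 and C3. C6 has a formal negative charge and is doubly bonded to N1, which holds two hydrogen atoms and a formal positive charge. C3 bears an amino group and is doubly bonded to a carbon that has an amino group of its own. In the product `C[C:8](C)=[C:6]([NH2:1])/[C:3](N)=C\N`, no formal charges remain, N1 is a plain amino nitrogen on C6, and C3 sits on C6.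

How long are the two ring bonds to C3 at the saddle point? The calculation gives lengths of 1.65 Å for C6-C3 and 1.84 Å for C3-C8 at the transition state.

How far has each bond changed there? A word on terms: by bond order is meant the Wiberg bond order in the IAO basis, by charge the IAO charge, at B3LYP-D3(BJ)/def2-SVP on the data set's geometries. On the new bond, C6-C3 has made 66% of its change in bond order at the transition state, while for the old one, C3-C8 has made 46% of its change in bond order. Put side by side: at the transition state, C3-C8 is less advanced than C6-C3. Where does the saddle point stand between the two sides? By the calculated bond orders, the two forming and breaking bonds have made 56% of their change in bond order on average at the transition state, and this is a central transition state.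

What of the two bonds that only change their order? The calculation finds a C6-N1 bond order of 1.19 at the transition state and a C6-C8 bond order of 1.27.

How high is the barrier? The convention comes before the number: unless something else is named, an energy here is an electronic energy at B3LYP-D3/TZVP in the gas phase, and a barrier is counted from the reactant as the data set optimised it on its own. The RGD1 data set reports no path followed from this saddle point at a DFT level; it assigned the saddle point to this reaction with a trained classifier; the energies, at B3LYP-D3/TZVP, are the set's own, and the bond orders and charges are ours, at B3LYP-D3(BJ)/def2-SVP on the set's geometries. For the forward direction the calculation gives a 22.5 kcal/mol barrier in electronic energy at B3LYP-D3/TZVP in the gas phase (above the reactant as the data set optimised it on its own). How do the two sides compare? The calculation gives a reaction energy in electronic energy at B3LYP-D3/TZVP in the gas phase (between the molecules of the two sides, each as the data set optimised it on its own) that comes to -40.9 kcal/mol. For the way back the calculation gives a reverse barrier of 63.4 kcal/mol in electronic energy at B3LYP-D3/TZVP in the gas phase (above the product as the data set optimised it on its own).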